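`[Rh+2:1]<-1<-2<-3<-4(<-[c]5(C)[c]4(C)[c]1([c-]2(C)[c]35C)C)([O:5]C(=[O:6])C)<-[n:4]1c(-c2[cH:3]cccc2)nc(c2c1n(nn2)Cc1ccccc1Cl)NC`

N4 stays on Rh1 on both sides of this step. The fused pyrimidine and triazole rings, the methylamino group and the chlorobenzyl arm go through untouched. Here is the step: `[Rh+2:1]<-1<-2<-3<-4(<-[c]5(C)[c]4(C)[c]1([c-]2(C)[c]35C)C)([O:5]C(=[O:6])C)<-[n:4]1c(-c2[cH:3]cccc2)nc(c2c1n(nn2)Cc1ccccc1Cl)NC>>[Rh+2:1]<-1<-2<-3<-4<-5(<-[c]6(C)[c]1(C)[c]4([c-]2(C)[c]63C)C)([c:3]1c(-c2nc(NC)c3nnn(Cc4c(Cl)cccc4)c3[n:4]52)cccc1)<-[O:5]=C(C)[OH:6]`

An arrow in the drawing shows a ligand atom that lends electrons to the metal, and arrows from neighbouring carbons stand together for one side-on hold. In the starting complex Rh1 bears pentamethylcyclopentadienyl and acetate. The phenyl group on the carbon beside N4 carries C3 and H3. At the start C3 is within reach of Rh1, a contact that is not drawn. What happens here is a carbon-hydrogen cleavage at rhodium in which a bound carboxylate takes the hydrogen. As drawn, Rh1-C3 and H3-O6 form, and C3-H3 breaks. At the end I count Rh1, C3 and N4 in a ring of five atoms, and O5 sits on Rh1 as the carbonyl oxygen of acetic acid. Both energies and geometries come from a neural network potential named OrbMol v2. The system is a singly charged cation, treated without a counterion. The start is the form with one arm of the carboxylate free, and the cost of getting there from the chelate is left out.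

The forecaster had the structures, the kind of step and a remark on the starting form, and no number. It took the metal for a cationic, electron-poor centre, softened by the electron-rich ring, and saw N4 holding Rh1 near C3, with the five-membered metallacycle largely pre-organised. With C3 already touching Rh1, it judged the cost of freeing an acetate arm or turning the aryl ring mostly paid, leaving only the proton shift to the free oxygen O6, a six-membered transfer that it thought low and fairly concerted. It allowed some strain from twisting the aryl ring and from the ring methyls, but counted on the positive charge to favour attack at the arene. It pictured the saddle point with the metal-carbon bond almost formed and C3-H3 clearly stretched, the proton shared about evenly with O6 or somewhat nearer carbon. It weighed a strong metal-aryl bond and a new chelate against acetic acid, a weaker neutral donor through its carbonyl oxygen, and settled on a step near thermoneutral to slightly downhill.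

Now the calculation. OrbMol v2 approximates ωB97M-V/def2-TZVPD; a small network trained at that level on like steps corrected the electronic energies. Zero-point energy is missing from the electronic energies, and a hydrogen moves in this step. Values are gas-phase electronic energy, counted from the first minimum. I read an 11.1 kcal/mol barrier. One starting conformer underlies the barrier. The forecast of 9.0 kcal/mol for the barrier ended up 2.1 kcal/mol too low. The end lies 6.7 kcal/mol below the start. That leaves 17.8 kcal/mol for the reverse step. The guess of -2.0 kcal/mol for the end minus the start ended up 4.7 kcal/mol too high.

Now the geometry, bond by bond. At the saddle point Rh1-C3 comes to 2.22 Å; it is 2.58 Å in the first minimum and 2.03 Å in the second minimum. For Rh1-C3 at the transition state the forecast came to 2.17 Å, 0.05 Å too short. I follow the hydrogen next. In the first minimum C3-H3 is 1.09 Å, at the saddle point 1.31 Å. On C3-H3 in the transition state the forecaster named 1.33 Å, which is 0.02 Å too long. H3-O6 is 1.35 Å at the saddle point and 0.98 Å in the second minimum. The angle C3-H3-O6 measures 165° at the saddle point. The angle O5-Rh1-C3 measures 100° at the saddle. Then I turn to the two bonds that stay. In the first minimum Rh1-N4 is 2.17 Å, at the transition state 2.14 Å, in the second minimum 2.12 Å. Rh1-O5 goes from 2.06 Å through 2.11 Å in the transition structure to 2.18 Å.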